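`[CH:1]#[N+:7][NH-:3].CCOC[C:4]#[CH:2]`

The nitrile imine carbon C1 carries a single hydrogen, the central nitrogen N7 bears the formal positive charge, and the terminal nitrogen N3 carries a hydrogen and the formal negative charge. On the alkyne, C2 is the terminal carbon with its hydrogen, and C4 bears the ethoxymethyl group, whose saturated methylene end stands next to the triple bond. The reaction as drawn is `[CH:1]#[N+:7][NH-:3].CCOC[C:4]#[CH:2]>>CCOC[c:4]1[cH:1][n:7][nH:3][cH:2]1`. Two new bonds, C1-C4 and N3-C2, close a ring of five atoms. As drawn, from left to right, this step is a 1,3-dipolar cycloaddition of a nitrile imine to an alkyne.

From these structures the forecaster reasoned that the cost of bending the dipole and the alkyne toward each other would set the barrier. It thought that a dipole bearing only hydrogens would react readily with an ordinary alkyne. The saturated side chain should scarcely shift the frontier orbitals. It judged that placing C1 on the substituted carbon C4 would carry a small penalty with this dipole. For the energy released, the forecaster expected two pi bonds to give way to two sigma bonds. It reasoned that the instability of the dipole would be released and that the new five-membered ring would add to the gain.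

What follows is electronic energy at ωB97M-V/def2-TZVP on geometries from B3LYP-D3(BJ)/def2-SVP in the gas phase, with each barrier counted from the separated molecules, wherever nothing else is named. The calculation assigns the step an 8.4 kcal/mol barrier above the separated molecules, in electronic energy at ωB97M-V/def2-TZVP//B3LYP-D3(BJ)/def2-SVP in the gas phase. The blind forecast of 9.0 kcal/mol for the barrier in electronic energy above the separated molecules at ωB97M-V/def2-TZVP//B3LYP-D3(BJ)/def2-SVP in the gas phase turned out 0.6 kcal/mol too high, which counts as a hit.

The first correction to this value brings a 9.5 kcal/mol barrier above the separated molecules, in electronic energy with zero-point energy at ωB97M-V/def2-TZVP//B3LYP-D3(BJ)/def2-SVP in the gas phase. The enthalpy of activation is the heat content of the saddle point minus that of the reactants, with zero-point and thermal vibrational energy counted in. For this step the next correction brings a 9.0 kcal/mol barrier above the separated molecules, in enthalpy at ωB97M-V/def2-TZVP//B3LYP-D3(BJ)/def2-SVP in the gas phase. One kind of energy further stands a 20.6 kcal/mol barrier above the separated molecules, in free energy (harmonic, 1 atm) at ωB97M-V/def2-TZVP//B3LYP-D3(BJ)/def2-SVP in the gas phase. A separate treatment of the low modes brings a 21.1 kcal/mol barrier above the separated molecules, in free energy (low modes after Grimme, 1 atm) at ωB97M-V/def2-TZVP//B3LYP-D3(BJ)/def2-SVP in the gas phase. A change of standard state brings an 18.7 kcal/mol barrier above the separated molecules, in free energy (harmonic, 1 M) at ωB97M-V/def2-TZVP//B3LYP-D3(BJ)/def2-SVP in the gas phase. Both changes at once bring a 19.2 kcal/mol barrier above the separated molecules, in free energy (low modes after Grimme, 1 M) at ωB97M-V/def2-TZVP//B3LYP-D3(BJ)/def2-SVP in the gas phase.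

So far each barrier has started from the separated molecules. The two partners also meet in a complex at the reactant end of the path, and that minimum is a starting point of its own. Counted from there, the step has an 11.2 kcal/mol barrier above the complex of the two partners, in electronic energy at ωB97M-V/def2-TZVP//B3LYP-D3(BJ)/def2-SVP in the gas phase. The same starting point gives a 15.9 kcal/mol barrier above the complex of the two partners, in free energy (harmonic, 1 atm) at ωB97M-V/def2-TZVP//B3LYP-D3(BJ)/def2-SVP in the gas phase. Counted from the complex of the two partners the barrier in electronic energy at B3LYP-D3(BJ)/def2-SVP in the gas phase is 4.2 kcal/mol higher than counted from the separated molecules. One caution: in a basis of this size each partner borrows the other's basis functions once the two are close, which lowers the complex and the transition state by a few kcal/mol against the separated molecules (basis-set superposition).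

The path ends in a reaction energy that comes to -108.5 kcal/mol between the minima at the two ends of the path, in electronic energy at ωB97M-V/def2-TZVP//B3LYP-D3(BJ)/def2-SVP in the gas phase. The calculation also holds a reaction energy that comes to -106.4 kcal/mol between the minima at the two ends of the path, in electronic energy at B3LYP-D3(BJ)/def2-SVP in the gas phase. The two sides show a reaction energy that comes to -111.3 kcal/mol between the separate, relaxed molecules of the two sides, in electronic energy at ωB97M-V/def2-TZVP//B3LYP-D3(BJ)/def2-SVP in the gas phase. The blind forecast of -75.0 kcal/mol for the reaction energy in electronic energy between the separate, relaxed molecules of the two sides at ωB97M-V/def2-TZVP//B3LYP-D3(BJ)/def2-SVP in the gas phase turned out 36.3 kcal/mol too high.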